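In `C[B:1](C)[CH2:7]/[CH:2]=[CH:9]/Oc1ccccc1>>C[B:1](C)[C@H:9](Oc1ccccc1)[CH:2]=[CH2:7]`, B1-C9 forms. In the same step, B1-C7 breaks. The step drawn here, read from left to right, is a 1,3-borotropic shift of an allylboron compound. The reactant `C[B:1](C)[CH2:7]/[CH:2]=[CH:9]/Oc1ccccc1` is a neutral organoborane. B1 has three bonds, all to carbon: two go to methyl groups and the third goes to C7. C7 is a methylene carbon that links B1 to C2. C2 carries one hydrogen and is joined by a double bond to C9, which carries one hydrogen and the oxygen of a phenoxy group. That oxygen connects C9 to an unsubstituted six-membered benzene ring. The double bond is drawn trans, with C7 and the phenoxy oxygen across from each other. The three carbons C7, C2 and C9 form the allyl chain, and B1 stands on one of its ends. C2, the middle atom of this chain, holds no bond to B1 on either side of the arrow. Within the chain, C7-C2 rises to a double bond, and C2-C9 drops to a single bond. The bonds from B1 to its two methyl groups and the whole phenoxy group remain untouched, and reactant and product are isomers. In the product `[CH2:7]=[CH:2][C@@H:9](Oc1ccccc1)[B:1](C)C`, C7 is the methylene end of a new vinyl group and has no bond to boron. C9 now bears B1, the phenoxy oxygen, C2 and one hydrogen: four different substituents, which make it a stereocentre, drawn with one defined configuration. On geometries from B3LYP-D3(BJ)/def2-SVP throughout: electronic energies in the gas phase, with barriers from the reactant at its lowest located minimum. -2.5 kcal/mol: by so much this step's barrier moves from B3LYP-D3(BJ)/def2-SVP, 16.8 kcal/mol, to ωB97M-V/def2-TZVP, 14.3 kcal/mol. Of its class 131 steps are computed alike: for them that move has a median of -1.6 kcal/mol, and eight of ten lie between -2.9 kcal/mol and -0.5 kcal/mol: this step lies inside that span. A next step of this class computed alike: its barrier at B3LYP-D3(BJ)/def2-SVP plus the class's median, give or take 1.3 kcal/mol, is what to expect at ωB97M-V/def2-TZVP: it held in eight of ten or more of these steps. This step's own sum, 15.2 kcal/mol, misses its barrier at ωB97M-V/def2-TZVP by 0.9 kcal/mol: within the allowance; without the median added the miss is 2.5 kcal/mol; this step is itself among the 131 steps counted.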